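Question: for the step `c1(-c2ccc(C[N:7]3CCC[C@H]3C(NO)=O)cc2)ccccc1.c1c(ccc(c1)F)[CH2:9][Br:2]>>O=C(NO)[C@@H]1CCC[N@@+:7]1(Cc1ccc(-c2ccccc2)cc1)[CH2:9]c1ccc(F)cc1.[Br-:2]`, which bonds change, what does the transition state look like, and how high is the barrier?

Answer: N7-C9 has to form and C9-Br2 has to break. In kind, the step is an SN2 attack on an alkyl halide by a tertiary amine. The substrate holds a five-membered ring with one nitrogen atom. That nitrogen is N7, and it carries three carbon neighbours: two in the ring and the methylene carbon of the biphenylmethyl group. The ring carbon next to N7 bears the hydroxamic acid group. In the fluorobenzyl bromide, C9 is a methylene carbon between Br2 and the fluorinated ring. In the product, N7 has four carbon neighbours and a positive formal charge, and Br2 is a bromide anion.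

Which lengths frame the change? The computation finds C9-Br2 at 1.96 Å at the path's reactant end and N7-C9 at 1.53 Å at the path's product end. How far apart are the reacting atoms at the transition state, and how straight is the line through them? The computed structure has lengths of 1.98 Å for N7-C9 and 2.61 Å for C9-Br2 at the transition state, with an angle N7-C9-Br2 of 159° at the saddle. How much of each bond is present in that structure? GFN2-xTB provided charges and Wiberg bond orders. The saddle point shows an N7-C9 bond order of 0.35 in the transition state and a C9-Br2 bond order of 0.44. Which partner has given electrons to the other? The substrate has given up charge at the saddle point, and the fluorobenzyl bromide has taken up charge at the transition state.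

What remains is the height of the step. The source of both energies and geometries is a neural network potential named OrbMol v2. The scale is gas-phase free energy (Grimme's treatment of low modes, at 298 K and 1 atm), from the complex of both partners, if nothing else is said. In the calculation, this step has a barrier of 28.9 kcal/mol. The path was traced from one starting conformer. The potential was built to copy ωB97M-V with def2-TZVPD.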